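`O=[S:5]1(=O)[CH2:3][C:7](OC(F)(F)F)=[C:6](C(F)(F)F)[CH2:1]1>>O=[S:5]=O.FC(F)(F)O[C:7](=[CH2:3])[C:6](C(F)(F)F)=[CH2:1]`

`O=[S:5]1(=O)[CH2:3][C:7](Br)=[C:6](C(F)(F)F)[CH2:1]1>>O=[S:5]=O.FC(F)(F)[C:6]([C:7](Br)=[CH2:3])=[CH2:1]`

The two reactions shown share their class: either one, taken from left to right as drawn, is a cheletropic loss of sulfur dioxide from a 3-sulfolene to a diene.

One group separates the two structures: the trifluoromethoxy member carries a trifluoromethoxy group on C7, and the bromo member carries a bromine atom on that carbon. On the left-hand side of each reaction stands one molecule, a five-membered ring of one sulfur atom and four carbon atoms. The ring runs S5, C3, C7, C6, C1 and back to S5. S5 bears two oxygen atoms, C3 and C1 are methylene carbons, and C7 and C6 are joined by a double bond. On the right-hand side of each reaction stand two molecules: sulfur dioxide, which holds S5 and its two oxygen atoms, and an open-chain diene with the carbon sequence C3, C7, C6, C1. The change of bonds is common to both members. C3-S5 breaks, C1-S5 breaks, and the ring is gone. C3-C7 rises to a double bond, C6-C1 rises to a double bond, and C7-C6 drops to a single bond. The varied group sits on an atom whose bonds change, on both sides. On the left-hand side, C7 holds it at the ring double bond, next to C3, which is bonded to S5. On the right-hand side, it stands on C7 as an inner carbon of the diene, with the methylene end C3 double-bonded to that carbon.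

The four numbers rest on the structures optimised at B3LYP-D3(BJ)/def2-SVP; either member's reaction energy is a difference between the separate, relaxed molecules of the two sides: right-hand side less left-hand side; a difference of 1.0 kcal/mol or less is too close to call; above that, the lower reaction energy is the more negative or less positive one; what is compared throughout is the electronic reaction energy in the gas phase.

At B3LYP-D3(BJ)/def2-SVP the reaction energy of the trifluoromethoxy member is 3.1 kcal/mol and that of the bromo member 4.4 kcal/mol; the difference comes to 1.3 kcal/mol, and the lower value belongs to the trifluoromethoxy member.

At ωB97M-V/def2-TZVP the trifluoromethoxy member shows a reaction energy of 12.8 kcal/mol, the bromo member one of 13.7 kcal/mol, 0.9 kcal/mol from each other: no lower member is named.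

The bromo member's reaction energy less the trifluoromethoxy member's equals the energy of an exchange on paper, in which the bromo member's reaction runs forwards and the trifluoromethoxy member's backwards.

From B3LYP-D3(BJ)/def2-SVP to ωB97M-V/def2-TZVP, +9.7 kcal/mol is the shift of the trifluoromethoxy member's reaction energy and +9.3 kcal/mol that of the bromo member's; with its sign, the difference is +1.3 kcal/mol before and +0.9 kcal/mol after the change, 0.4 kcal/mol apart.

From 293 reactions of this class 397 pairs were formed and counted: 0.7 kcal/mol is the median size of a difference's change, 9.1 kcal/mol that of a reaction energy's shift; in eight pairs out of ten the change is 1.5 kcal/mol or less; for the 300 pairs that can be ranked at B3LYP-D3(BJ)/def2-SVP, the ranking at ωB97M-V/def2-TZVP is the same in 269, reversed in none and too close to call in 31; this pair was itself counted.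

For one more pair from the class, take the difference as it stands at B3LYP-D3(BJ)/def2-SVP and use that value at ωB97M-V/def2-TZVP: eight pairs out of ten stay within 1.5 kcal/mol; of the 300 ranked pairs the ranking survives in 269; single reaction energies are shifted at least twice as much, 9.1 kcal/mol against 0.7 kcal/mol in the median; the 1.5 kcal/mol reflects how the differences scatter, not how accurate either level is.

The rule, applied to this pair, misses by 0.4 kcal/mol, within the 1.5 kcal/mol allowed; the trifluoromethoxy member lies lower at B3LYP-D3(BJ)/def2-SVP, while at ωB97M-V/def2-TZVP no lower member can be named.

How often such an estimate holds was counted on some computed cases of the class; for further cases it may hold less often.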